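I start with what the forecaster could see: the two structures, the bonds that change, the level and the medium. It could see no number of the calculation. So I begin where it began, with the drawing.

Here is the step as drawn: `CC(=O)O/[CH:9]=[CH:6]/[CH:3]=[CH2:2].c1coc(C[CH:7]=[O:1])c1>>CC(=O)O[C@@H:9]1[CH:6]=[CH:3][CH2:2][C@H:7](Cc2ccco2)[O:1]1`.

The step drawn here, read from left to right, is a hetero-Diels-Alder reaction of a diene with a heterodienophile.

Partner A is `[CH2:2]=[CH:3]/[CH:6]=[CH:9]/OC(C)=O`, which bears C2, C3, C6 and C9, and partner B is `[O:1]=[CH:7]Cc1ccco1`, which bears O1 and C7.

I read the bonds off the drawing. Two bonds form, C2-C7 and C9-O1. That closes a six-membered ring through O1, C7, C2, C3, C6 and C9. C3-C6 rises to a double bond. C2-C3 and C6-C9 each drop to a single bond. C7-O1 drops to a single bond too. C9 ends as a ring carbon that carries the ester group and is bonded to O1. C7 carries a methylene, and that methylene leads to the furan ring. C2 ends as a ring methylene. That much is plain from the structures.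

Now the forecaster's line of thought. The forecaster reasoned that the ester oxygen on C9 would feed electron density into the diene. It reasoned that this would make C2 the most nucleophilic diene carbon. The forecaster judged that C7 would be the electrophilic end of the carbonyl. It expected C2-C7 to lead at the transition state. It expected C9-O1 to lag and to stay considerably longer. The forecaster reasoned that oxygen would be the less electrophilic end. On the barrier, the forecaster thought an aldehyde with no catalyst would react only moderately. It expected the ester on the diene to ease the barrier against a plain diene. The forecaster concluded that the transition state would be central, roughly midway along the path.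

I take the geometry now. I start with the carbon-carbon bond. The optimised structure has C2-C7 at 2.00 Å at the transition state. The forecast of 2.05 Å for C2-C7 is 0.05 Å longer than the calculated value and counts as a hit.

Next comes the carbon-oxygen bond. The same structure has C9-O1 at 2.09 Å. The forecast of 2.50 Å for C9-O1 is 0.41 Å longer than the calculated value.

For comparison, the path ends with C2-C7 at 1.53 Å at the product end of the path and C9-O1 at 1.39 Å.

Lengths alone are one gauge, and I want a second one. Bond orders are Wiberg bond orders in the IAO basis and charges are IAO charges, at B3LYP-D3(BJ)/def2-SVP. For the forming bonds I read a bond order of 0.49 for C2-C7 at the transition state and a bond order of 0.29 for C9-O1. The old diene chain carries a bond order of 1.44 for C3-C6, a bond order of 1.38 for C2-C3 and a bond order of 1.41 for C6-C9. The carbonyl stands at a bond order of 1.43 for C7-O1.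

How far along is that? C2-C7 has covered 49% of the way to its product bond order, and C9-O1 has covered 28% of the way to its product bond order. On average the two forming bonds stand at 39% of their change in bond order. The blind forecast that the transition state would be central does not hold: the saddle point is early. The path has a single stage.

What crosses between the two molecules? Partner A has given up 0.24 e of charge at the transition state, and partner B has taken up 0.24 e of charge at the transition state. I check one atom on the receiving side, with O1 with a charge of -0.38 e at the reactant end of the path and O1 with a charge of -0.49 e at the transition state.

Now the energy. The level is ωB97M-V/def2-TZVP//B3LYP-D3(BJ)/def2-SVP in the gas phase, the energies are given in electronic energy with zero-point energy and a barrier is counted from the separated molecules, unless something else is named.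

I look at the orbitals before anything else. The gap from the HOMO of partner A to the LUMO of partner B at B3LYP-D3(BJ)/def2-SVP, 5.3 eV, and the gap from the HOMO of partner B to the LUMO of partner A at B3LYP-D3(BJ)/def2-SVP, 5.3 eV, are about the same.

Then comes the price of bending the two molecules. The electronic distortion energy of partner A at B3LYP-D3(BJ)/def2-SVP in the gas phase, 24.8 kcal/mol, is larger than that of partner B, 15.8 kcal/mol. Against that bill stands an electronic interaction energy of -26.8 kcal/mol between the two distorted partners at the transition state at B3LYP-D3(BJ)/def2-SVP in the gas phase.

What does the whole step deliver? The calculation has a -29.5 kcal/mol reaction energy between the separate, relaxed molecules of the two sides, in electronic energy with zero-point energy at ωB97M-V/def2-TZVP//B3LYP-D3(BJ)/def2-SVP in the gas phase.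

Two barriers remain, and I take them in turn. The first is a 13.7 kcal/mol barrier above the separated molecules, in electronic energy at B3LYP-D3(BJ)/def2-SVP in the gas phase. The second is a 20.3 kcal/mol barrier above the separated molecules, in electronic energy with zero-point energy at ωB97M-V/def2-TZVP//B3LYP-D3(BJ)/def2-SVP in the gas phase. The blind forecast of 26.0 kcal/mol for the barrier in electronic energy with zero-point energy above the separated molecules at ωB97M-V/def2-TZVP//B3LYP-D3(BJ)/def2-SVP in the gas phase lies 5.7 kcal/mol over the calculated value.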